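In `C[C:9](C)=[CH2:6]` the carbon C9 carries two methyl groups and is doubly bonded to the methylene end C6. In `N#[C:4][CH:7]=O` the carbon C4 belongs to a cyano group and is bonded directly to the aldehyde carbon C7, which bears one hydrogen and the carbonyl oxygen.

What has to happen to reach `C[C:9](C)([C:4]#N)[CH2:6][CH:7]=O`? C9-C4 forms and C6-C7 forms, so the cyano group ends on the carbon with the two methyl groups and the aldehyde group ends on the methylene carbon. C7-C4 breaks. C9-C6 drops to a single bond. At the saddle point the reacting atoms C9, C6, C7 and C4 form a ring of four atoms.

Where do the structures come from? The saddle point and the minima on both sides of it were optimised at B3LYP-D3(BJ)/def2-SVP in the gas phase, and every other level is a single point on those structures.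

How are the energies counted? The convention comes once: unless something else is named, an energy here is an electronic energy at B3LYP-D3(BJ)/def2-SVP in the gas phase, and a barrier is counted from the separated molecules.

How much does the barrier of this step move when the level changes, and in which direction? One part of the geometry's own level can be taken by itself: at B3LYP-D3(BJ)/def2-SVP, in electronic energy, the D3(BJ) dispersion term lowers the barrier, counted from the separated molecules, by 6.6 kcal/mol.

What does the step to the other level with another basis set do? On the same structures, in electronic energy in the gas phase, the change from B3LYP-D3(BJ)/def2-SVP to M06-2X/def2-TZVP//B3LYP-D3(BJ)/def2-SVP raises the barrier, counted from the separated molecules, by 3.5 kcal/mol.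

How high, then, is the barrier at each of the three levels? For this one saddle point, keeping the structures of the saddle point and of the minima on both sides as B3LYP-D3(BJ)/def2-SVP gave them, the barrier in electronic energy above the separated molecules in the gas phase is 36.6 kcal/mol at B3LYP-D3(BJ)/def2-SVP, 43.1 kcal/mol at B3LYP/def2-SVP and 40.1 kcal/mol at M06-2X/def2-TZVP.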